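`C[C:5](=[S:3])[O:4][c:8]1ccccc1C(=O)C(F)(F)F`

C8-S3 has to be made and C8-O4 has to be broken in `C[C:5](=[S:3])[O:4][c:8]1ccccc1C(=O)C(F)(F)F>>C[C:5]([S:3][c:8]1ccccc1C(=O)C(F)(F)F)=[O:4]`. The step drawn here, read from left to right, is a 1,3 shift of an aryl group from oxygen to sulfur in O-aryl thiono compounds. The reactant is a thiono ester of acetic acid: C5 carries a methyl group, is double-bonded to S3 and single-bonded to O4, and O4 is joined to C8, a carbon of a benzene ring. The product is an isomer of the reactant, a thioester in which C5 is double-bonded to O4 and single-bonded to S3, and S3 is joined to C8. C8 passes from O4 to S3. In the drawing, C5-S3 drops to a single bond and O4-C5 rises to a double bond. O4 has two neighbours in the reactant, C5 and C8, and has C5 alone in the product. S3 has C5 alone in the reactant, and has C5 and C8 in the product. C8 bears no hydrogen. One of its two ring neighbours carries a trifluoroacetyl group, a ketone carbonyl whose carbon is bonded to the ring and to a trifluoromethyl group; this group stands ortho to C8. The four remaining ring positions each carry a hydrogen atom. Neither molecule carries a formal charge. A reaction energy is the difference between the reactant and the product, each at its lowest located minimum; the energies are electronic, in the gas phase; one set of geometries, optimised at B3LYP-D3(BJ)/def2-SVP, serves both levels. At B3LYP-D3(BJ)/def2-SVP this step's reaction energy is -9.9 kcal/mol; at ωB97M-V/def2-TZVP it is -11.4 kcal/mol: the reaction energy shifts by -1.5 kcal/mol. For this class (253 counted steps), the shift has a median of -1.4 kcal/mol, eight of ten from -1.9 kcal/mol to -1.0 kcal/mol; among those counted, this step lies inside that span. For a further step of this class, the reaction energy at ωB97M-V/def2-TZVP is estimated as the one at B3LYP-D3(BJ)/def2-SVP less 1.4 kcal/mol; 0.5 kcal/mol is the margin (how far that span reaches from its median); that margin is on the change of level alone. This step by the rule: -9.9 kcal/mol less 1.4 kcal/mol comes to -11.3 kcal/mol; at ωB97M-V/def2-TZVP the calculation gives -11.4 kcal/mol; the two values lie 0.1 kcal/mol apart, inside the margin; taken over unchanged, the value at B3LYP-D3(BJ)/def2-SVP would lie 1.5 kcal/mol from the one at ωB97M-V/def2-TZVP.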